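Start with the drawing and with the groups that sit on and next to the reacting atoms: `CO[CH2:3][C@@H:5](C)[CH:8]=O>>CO/[CH:3]=[CH:5]\C.O=[CH2:8]`. What changes in this step is this: a carbon-hydrogen bond forms, a carbon-carbon bond breaks, a carbon-hydrogen bond breaks and a carbon-carbon single bond becomes a double bond; the class of this step holds steps that start from one molecule, taken from two public data sets and computed anew, that share one pattern of such changes with it. The class takes in which changing bonds share an atom and leaves out all else in a structure; in size the members go up to 10 non-hydrogen atoms.

What is the reactant? It is an aldehyde, and its carbonyl carbon is C8, doubly bonded to oxygen and bearing one hydrogen of its own. Next to C8 stands C5, a stereocentre with a methyl group and one hydrogen. What lies beyond C5? You reach C3, a methylene carbon that carries the methoxy group and two hydrogens, one of which is H3.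

Now to the changes, all in the same step. The C5-C8 bond breaks, the C3-H3 bond breaks, C8-H3 forms, and C3-C5 rises to a double bond. Where does H3 end up? It ends up on C8, which now bears two hydrogens and its oxygen: this is formaldehyde, `C=O`. The other product, `C/[CH:5]=[CH:3]\OC`, is an enol ether. Its new double bond joins C3, bearing the methoxy group and one hydrogen, to C5, bearing the methyl group and one hydrogen, with methoxy and methyl on the same side as drawn. At the saddle point the reacting atoms form a ring of four atoms.

Both barriers are electronic energies in the gas phase, counted from the minimum at the reactant end of the path, on geometries from B3LYP-D3(BJ)/def2-SVP. At M06-2X/def2-TZVP this step's barrier is 70.0 kcal/mol, at ωB97M-V/def2-TZVP 70.5 kcal/mol: a move by +0.5 kcal/mol. In its class, 309 steps computed alike, the same change comes to +0.2 kcal/mol in the median and to between -1.6 kcal/mol and +1.3 kcal/mol in eight of ten: this step lies inside that span. In the median the class hardly moves, by +0.2 kcal/mol: what matters is the allowance; the barrier at ωB97M-V/def2-TZVP of a next step computed alike is estimated by its barrier at M06-2X/def2-TZVP with the class's median added, give or take 1.8 kcal/mol: eight of ten or more of the counted steps lay inside. Two distances for this step: 0.5 kcal/mol between its barriers at M06-2X/def2-TZVP and at ωB97M-V/def2-TZVP as they stand, 0.3 kcal/mol once the median is added (70.2 kcal/mol): the latter is within the allowance. This step belongs to the 309 steps counted.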